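Bonds to make and break, atom labels as drawn: `CC/[CH:7]=[C:2](\F)C(=[OH+])[CH:6]=[CH2:4]>>CC[C@H:7]1[CH2:4][CH+:6]C(O)=[C:2]1F`. The step drawn here, read from left to right, is a Nazarov cyclisation.

C4-C7 is the new bond, and it is the one bond that forms here. Nothing breaks outright: no sigma bond is lost anywhere in the drawing. C4-C6 drops to a single bond, and C2-C7 drops to a single bond.

The reactant, `[CH2:4]=[CH:6]C(=[OH+])/[C:2](F)=[CH:7]/CC`, is an open-chain cation. At its centre stands an unlabelled carbon, double-bonded to a hydroxyl oxygen that carries the formal positive charge. Two alkene arms hang on that carbon. On one side sits C6, which bears one hydrogen and is double-bonded to the terminal methylene C4. On the other side sits C2, which bears fluorine and is double-bonded to C7. C7 bears one hydrogen and the ethyl group. Reading along the chain, C4, C6, the central carbon, C2 and C7 make five carbons in a row, with C4 and C7 at the two ends.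

In the product, `CC[C@H:7]1[CH2:4][CH+:6]C(O)=[C:2]1F`, C4-C7 closes a five-membered carbocycle. C7 is now a stereocentre carrying hydrogen and the ethyl group, and C4 is a ring methylene. C6 bears one hydrogen and the formal positive charge. The formerly central carbon holds a neutral hydroxyl group and a new double bond to C2, which keeps its fluorine.

Counted from the reactant at its lowest located minimum: electronic energies, gas phase, geometries from B3LYP-D3(BJ)/def2-SVP throughout. Between M06-2X/def2-TZVP and ωB97M-V/def2-TZVP this step's barrier moves by -0.9 kcal/mol: from 21.5 kcal/mol to 20.6 kcal/mol. The 73 steps of its class computed alike show -0.7 kcal/mol in the median for that change, eight of ten between -1.6 kcal/mol and -0.3 kcal/mol: this step lies inside that span. In eight of ten or more of these steps the class's median, added to the barrier at M06-2X/def2-TZVP, gave the barrier at ωB97M-V/def2-TZVP to within 0.9 kcal/mol: on a next step of the class computed alike allow for that much. For this step too the sum came within the allowance: 20.8 kcal/mol, 0.2 kcal/mol from its barrier at ωB97M-V/def2-TZVP; without the median added the miss is 0.9 kcal/mol; this step is one of the 73 steps counted.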